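`[CH3:5][CH3:1].C=[CH:4][C:3](N)=O`

Student: How high is the barrier when ethane hands two hydrogens to acrylamide, and what does the saddle point look like?

The forecaster reasoned that the ethane would have to give up a hydrogen from each of its two neighbouring carbons while a strong carbon-carbon single bond in the partner is given up as well. It reasoned that the new bonds to hydrogen and the new double bond would repay only part of that cost. The forecaster thought that nothing in a nonpolar hydrocarbon would ease the hydrogen transfers, and it thought that the barrier should therefore be very high. The forecaster argued that a reaction this costly should have a transition state that looks like the products, a late one. Both donor bonds, C1-H1 and C5-H5, were expected to be much stretched at the saddle point, and the forecaster expected C1-H1 to be the longer of the two.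

Now the structures themselves. The reactants are `[CH3:5][CH3:1]` and `C=[CH:4][C:3](N)=O`. The products are `[CH2:5]=[CH2:1]`, `N[CH:3]=O` and `C=[CH2:4]`. Setting the two sides next to each other, H1-C3 forms and H5-C4 forms. C1-H1 breaks, C5-H5 breaks and C3-C4 breaks. C1-C5 rises to a double bond. At the transition state the reacting atoms form a ring of six atoms.

The RGD1 data set reports no path followed from this saddle point at a DFT level; it assigned the saddle point to this reaction with a trained classifier. The saddle point and the energies are the set's: electronic energies at B3LYP-D3/TZVP in the gas phase, each side as the set optimised it, each molecule on its own. Ours, at B3LYP-D3(BJ)/def2-SVP on the set's geometries, are the bond orders (Wiberg, IAO basis) and the IAO charges.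

Take the hydrogen H1, which sits between C1 and C3. The optimised saddle point has C1-H1 at 1.23 Å at the transition state, and the forecast of 1.45 Å for C1-H1 came out 0.22 Å too long. Its new partner is found with H1-C3 at 1.53 Å.

Next comes H5, between C5 and C4. Here the geometry shows C5-H5 at 1.65 Å. On this donor bond: the forecast of 1.40 Å for C5-H5 came out 0.25 Å too short. The guess that C1-H1 would be the longer of the two donor bonds does not hold. The bond that takes H5 up appears as H5-C4 at 1.18 Å, and the carbon-carbon bond of the acrylamide as C3-C4 at 2.03 Å.

The bond orders say how far each change has come in this one picture. For the H1 pair, C1-H1 has made 36% of its change in bond order, and H1-C3 has made 32% of its change in bond order. For the H5 pair, C5-H5 has made 75% of its change in bond order, and H5-C4 has made 73% of its change in bond order. Between C3 and C4, C3-C4 has made 60% of its change in bond order. The ethane carbons show C1-C5 with a bond order of 1.31. The two transfers can be set side by side: C5-H5 is further along than C1-H1 at the transition state. Over the whole ring, on average the several forming and breaking bonds stand at 55% of their change in bond order at the transition state, with a synchronicity of 0.81 at the transition state. As to where the saddle point stands between the two sides, the blind forecast that the transition state would be late does not hold: the transition state is central.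

That leaves the energies. The two sides are separated by a reaction energy that comes to 32.0 kcal/mol. For the way back the data set has a 65.3 kcal/mol reverse barrier above the separate products. In the forward direction the calculation finds a barrier of 97.3 kcal/mol above the separate reactants; the blind forecast of 88.0 kcal/mol for the barrier came out 9.3 kcal/mol too low.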